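On seeing the two structures, the forecaster thought of a swap around four atoms. Read off the drawing, the step joins `[CH2:9]=N` and `[H]/N=[CH:1]/[O:2]O` to give `[H]/N=[CH:9]\[CH:1]=N\[H]` and `O[OH:2]`. The bond C1-C9 forms and O2-H9 forms. The bond C9-H9 breaks and C1-O2 breaks. The reacting atoms C1, O2, H9 and C9 make up a ring of four at the transition state.

The forecaster reasoned that a ring of that size gives poor overlap for a hydrogen passing from carbon to oxygen while the carbon-oxygen bond opens. It expected the step to be costly for that reason. The forecaster thought that some things would help: a weak bond from carbon to the peroxide oxygen, a new carbon-carbon bond in a conjugated diimine and a strong bond from oxygen to hydrogen in the peroxide product. It reasoned that the nitrogen next to C1 could steady positive character there as O2 leaves. In the forecaster's view the nitrogen next to C9 would ease the loss of H9 only slightly. The forecaster concluded that the geometric penalty of the four-atom arrangement would remain, and it expected the barrier to reflect that. For the hydrogen in flight, the forecaster reasoned that it would sit close to the midpoint between carbon and oxygen. It judged that bond making and bond breaking would be about balanced, so it guessed a central transition state.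

Now to the calculation, with the names settled beforehand: partner A is `[CH2:9]=N`, which bears H9 and C9, and partner B is `[H]/N=[CH:1]/[O:2]O`, which bears C1 and O2. The hydrogen is the natural place to start. The optimised saddle point has C9-H9 measuring 1.46 Å at the transition state, against C9-H9 measuring 1.10 Å at the reactant end of the path. The blind forecast of 1.38 Å for C9-H9 at the transition state came out 0.08 Å too short, which counts as a hit. On the oxygen side of the same hydrogen, the structure shows O2-H9 measuring 1.17 Å, and the path ends with O2-H9 measuring 0.97 Å at the product end of the path. For this second length, the blind forecast of 1.25 Å for O2-H9 at the transition state came out 0.08 Å too long, which counts as a hit. The motion that carries the system over the top comes with a single imaginary frequency of 1595i cm-1. Within that mode, C9-H9 makes up 59% of the stretching of the four forming and breaking bonds in the imaginary mode, and O2-H9 makes up 40% of the stretching of the four forming and breaking bonds in the imaginary mode. The heavy atoms are found with C1-C9 measuring 2.05 Å at the transition state and C1-O2 measuring 1.63 Å.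

How high is the climb? A word on conventions: energies are given in electronic energy at B3LYP-D3(BJ)/def2-SVP in the gas phase, unless something else is named, and a barrier is counted from the separated molecules. Splitting the cost between the two molecules, the 33.4 kcal/mol of electronic energy to distort partner A, the 31.8 kcal/mol of electronic energy to distort partner B and the electronic interaction energy of 11.1 kcal/mol between them add up to the barrier of 76.3 kcal/mol in electronic energy above the separated molecules at B3LYP-D3(BJ)/def2-SVP in the gas phase. On the height itself, the blind forecast of 48.0 kcal/mol for the barrier in electronic energy above the separated molecules at B3LYP-D3(BJ)/def2-SVP in the gas phase came out 28.3 kcal/mol too low. The overall change from reactants to products comes to a reaction energy of 7.2 kcal/mol in electronic energy between the separate, relaxed molecules of the two sides at B3LYP-D3(BJ)/def2-SVP in the gas phase.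

What remains is how far the four bonds have come at the saddle point. Here by bond order is meant the Wiberg bond order in the IAO basis, by charge the IAO charge. Going through the hydrogen's two bonds, C9-H9 has covered 66% of the way to its product bond order at the transition state, and O2-H9 has covered 52% of the way to its product bond order. For the two bonds at C1, C1-C9 has covered 39% of the way to its product bond order, and C1-O2 has covered 41% of the way to its product bond order. Over the whole set, the four forming and breaking bonds have made 49% of their change in bond order on average. As to where the saddle point lies on the way, the blind forecast that the transition state would be central holds: this is a central transition state.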